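The hydrogen member: `[CH:2]#[N+:5][O-:1].C/[CH:3]=[N:6]/c1ccccc1>>C[C@@H:3]1[O:1][N:5]=[CH:2][N:6]1c1ccccc1`

The trifluoromethyl member: `FC(F)(F)[C:2]#[N+:5][O-:1].C/[CH:3]=[N:6]/c1ccccc1>>C[C@@H:3]1[O:1][N:5]=[C:2](C(F)(F)F)[N:6]1c1ccccc1`

Each of the two reactions drawn here, read from left to right, is a 1,3-dipolar cycloaddition of a nitrile oxide to an imine.

The one change between the two drawings is on C2 of the nitrile oxide: the hydrogen member has a hydrogen atom there, and the trifluoromethyl member has a trifluoromethyl group. That group stands directly on a reacting atom: C2 takes on a new bond. Everything else in the two drawings is the same. In each nitrile oxide, C2 is triple-bonded to N5, which carries a formal positive charge and is joined to O1, which carries a formal negative charge. The partner in both members is one imine: C3 bears a methyl group and a hydrogen atom and is double-bonded to N6, and N6 bears a phenyl ring. Two bonds form, C2-N6 and O1-C3. No bond breaks as drawn. C2-N5 is drawn double in the product, and N6-C3 drops to a single bond. Each product is a neutral five-membered ring made of O1, N5, C2, N6 and C3. The methyl group stays on C3, now a stereocentre, the phenyl ring stays on N6, and C2 holds the group it came with.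

A gap is called only where it is larger than 1.0 kcal/mol; the kind of energy and the medium stay the same throughout: electronic energy, in the gas phase; both members' barriers are counted from the separated molecules; each structure is the one optimised at B3LYP-D3(BJ)/def2-SVP, whatever the level of its energy.

At B3LYP/def2-SVP the barrier is 14.6 kcal/mol for the hydrogen member and 10.1 kcal/mol for the trifluoromethyl member: the trifluoromethyl member has the lower barrier, by 4.5 kcal/mol.

The hydrogen member comes to a barrier of 8.0 kcal/mol at B3LYP-D3(BJ)/def2-SVP, the trifluoromethyl member to one of 2.0 kcal/mol, a gap of 6.0 kcal/mol with the trifluoromethyl member as the lower.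

With the change of level the hydrogen member's barrier moves by -6.6 kcal/mol and the trifluoromethyl member's by -8.1 kcal/mol; the trifluoromethyl member's barrier less the hydrogen member's makes a gap of -4.5 kcal/mol before the change and of -6.0 kcal/mol after, a move of 1.5 kcal/mol.

With 70 pairs of 61 reactions of this class counted, by size, the median move is 7.5 kcal/mol for a barrier and 1.1 kcal/mol for a gap, and eight gaps of ten move by 1.8 kcal/mol or less; the order that is called at B3LYP/def2-SVP, in 50 pairs, stands at B3LYP-D3(BJ)/def2-SVP in 47, is turned round in none and is too close to call in 3; the count takes in this pair too.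

Turning to a further pair of the class, the gap at B3LYP-D3(BJ)/def2-SVP is estimated as the gap at B3LYP/def2-SVP, plus or minus 1.8 kcal/mol in eight cases of ten; a barrier by itself moves by 7.5 kcal/mol in the median, at least twice as far as a gap (1.1 kcal/mol); the 1.8 kcal/mol comes from the spread of the gaps' moves and says nothing of the error of either level.

This pair's gap moves by 1.5 kcal/mol, within the allowance of 1.8 kcal/mol; the trifluoromethyl member has the lower barrier at B3LYP/def2-SVP and at B3LYP-D3(BJ)/def2-SVP alike: the order holds.

How often such an estimate holds was counted on some computed cases of the class; for further cases it may hold less often.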